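`Cl[C:7]([CH:8]=[C:1]=[O:5])=[O:4].[CH2:6]=[O:3]`

How high is the barrier of this ring closure, and what happens to it when the chloro group on C7 is replaced by a trifluoromethyl group?

Let us begin with the drawings, which you can read without any calculation. The chloro member is `Cl[C:7]([CH:8]=[C:1]=[O:5])=[O:4].[CH2:6]=[O:3]>>Cl[C:7]1=[CH:8][C:1](=[O:5])[O:3][CH2:6][O:4]1` and the trifluoromethyl member is `FC(F)(F)[C:7]([CH:8]=[C:1]=[O:5])=[O:4].[CH2:6]=[O:3]>>FC(F)(F)[C:7]1=[CH:8][C:1](=[O:5])[O:3][CH2:6][O:4]1`. The partner in both is formaldehyde, `[CH2:6]=[O:3]`. Both products are six-membered rings. The two new bonds are O4-C6 and C1-O3. The group that varies sits on C7, and C7 is bonded to O4, one end of the new O4-C6 bond. C7 itself forms no new bond, yet two of its bonds change: C7-C8 rises to a double bond and O4-C7 drops to a single bond. Away from C7, C1-C8 and O3-C6 also drop to single bonds.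

From the structures one would expect the group on C7 to act mainly through O4, which should donate toward C6. A chloro group would withdraw by induction but would also push lone-pair density into the carbonyl. The trifluoromethyl group was thought to withdraw purely by induction, and it should leave O4 a poorer nucleophile. The forecaster thought that the extra pull on C1 would only partly compensate. The forecaster expected the chloro member to have the lower barrier, and it guessed a figure for the gap.

Unless something else is named, an energy here is an electronic energy at ωB97M-V/def2-TZVP on geometries from B3LYP-D3(BJ)/def2-SVP in the gas phase, and a barrier is counted from the separated molecules. The blind forecast that the chloro member would have the lower barrier does not hold: the barrier in electronic energy above the separated molecules at ωB97M-V/def2-TZVP//B3LYP-D3(BJ)/def2-SVP in the gas phase for the trifluoromethyl member, 2.3 kcal/mol, is lower than that for the chloro member, 5.1 kcal/mol. On the size of the difference, the blind forecast of 2.0 kcal/mol for the gap by which the chloro member would lie below the other, both barriers taken in electronic energy above the separated molecules at ωB97M-V/def2-TZVP//B3LYP-D3(BJ)/def2-SVP in the gas phase, came out 4.8 kcal/mol too large. In the calculation, the barrier in electronic energy above the separated molecules at ωB97M-V/def2-TZVP//B3LYP-D3(BJ)/def2-SVP in the gas phase of the chloro member lies 2.8 kcal/mol above that of the trifluoromethyl member. Beside that figure stands a second pair of barriers: the barrier in electronic energy above the separated molecules at B3LYP-D3(BJ)/def2-SVP in the gas phase for the trifluoromethyl member, -3.1 kcal/mol, is lower than that for the chloro member, 0.4 kcal/mol.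

Now let us look at the two transition states, beginning at the oxygen on C7. The bond orders are of Wiberg's kind, in the IAO basis, at B3LYP-D3(BJ)/def2-SVP. At O4-C6, O4-C6 at the transition state of the chloro member, 2.16 Å, is shorter than that bond at the transition state of the trifluoromethyl member, 2.25 Å. In bond order, the share of its change in bond order that O4-C6 has made at the transition state of the chloro member, 20%, is larger than that at the transition state of the trifluoromethyl member, 13%. Then comes C1-O3, the bond at the other end of the chain: C1-O3 at the transition state of the trifluoromethyl member, 2.13 Å, is longer than that bond at the transition state of the chloro member, 1.95 Å. Its bond order tells this: the share of its change in bond order that C1-O3 has made at the transition state of the trifluoromethyl member, 18%, is smaller than that at the transition state of the chloro member, 30%. Taking each member alone, C1-O3 at the transition state of the chloro member, 1.95 Å, is shorter than O4-C6, 2.16 Å, and C1-O3 at the transition state of the trifluoromethyl member, 2.13 Å, is shorter than O4-C6, 2.25 Å. For the position on the path, the transition state is early in both members. Where the step ends, the reaction energy in electronic energy between the separate, relaxed molecules of the two sides at ωB97M-V/def2-TZVP//B3LYP-D3(BJ)/def2-SVP in the gas phase for the chloro member, -25.1 kcal/mol, is higher than that for the trifluoromethyl member, -34.1 kcal/mol.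

Does the C1-O3 distance at the transition state go along with the barrier in this pair?

In this pair the lower barrier in electronic energy above the separated molecules at ωB97M-V/def2-TZVP//B3LYP-D3(BJ)/def2-SVP in the gas phase goes with the longer C1-O3 distance at the transition state.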